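`C[Se@:4](=[O:3])[C:9](C)(CC#N)[CH3:6]`

The selenium atom Se4 carries a methyl group and the oxygen O3, and it is bonded to the carbon C9. Besides Se4, C9 bears a methyl group, a cyanomethyl group and the methyl carbon C6, and one of the hydrogens on C6 is H6. The step as drawn is `C[Se@:4](=[O:3])[C:9](C)(CC#N)[CH3:6]>>C[Se:4][OH:3].C[C:9](CC#N)=[CH2:6]`. As drawn, from left to right, this step is a selenoxide syn elimination. The selenium-bound oxygen O3 takes up H6 from C6: H6-O3 forms and H6-C6 breaks. C9-Se4 breaks in the same step. At the saddle point the reacting atoms H6, O3, Se4, C9 and C6 form a ring of five atoms. C6-C9 rises to a double bond in the alkene `[CH2:6]=[C:9](C)CC#N`, and Se4-O3 drops to a single bond in `C[Se:4][OH:3]`, where O3 now bears the former H6. Geometries from B3LYP-D3(BJ)/def2-SVP; on them electronic energies in the gas phase, barriers from the reactant at its lowest located minimum. Between M06-2X/def2-TZVP and ωB97M-V/def2-TZVP this step's barrier moves by +1.0 kcal/mol: from 23.9 kcal/mol to 24.9 kcal/mol. In its class 151 steps are computed alike, median move +0.7 kcal/mol; between +0.4 kcal/mol and +1.1 kcal/mol fall eight of ten moves: this step lies inside that span. Take the barrier at M06-2X/def2-TZVP of a next step computed alike and add the median of its class; the barrier at ωB97M-V/def2-TZVP should lie within 0.4 kcal/mol of that: in the class itself that held for eight of ten or more of the steps. The bare distance between this step's two barriers is 1.0 kcal/mol; once the median is added the distance is 0.3 kcal/mol (the sum: 24.6 kcal/mol): within the allowance. The 151 steps counted do not include this step.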